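`C[C:6]#[N+:1][S-:4].CO[C@H](C)[CH:9]=[O:2]`

Two bonds have to be made here, C6-C9 and S4-O2, and the drawing breaks none outright: `C[C:6]#[N+:1][S-:4].CO[C@H](C)[CH:9]=[O:2]>>CO[C@H](C)[C@@H:9]1[C:6](C)=[N:1][S:4][O:2]1`. As drawn, from left to right, this step is a 1,3-dipolar cycloaddition of a nitrile sulfide to a carbonyl group. This way round is computed here as a rival to the other one; whether partners of these two kinds take it in an experiment is not said here.

Now read the two partners as drawn. In the nitrile sulfide `C[C:6]#[N+:1][S-:4]`, C6 carries a methyl group and is triple-bonded to N1, which carries the formal plus charge, and N1 holds S4, which carries the formal minus charge. The carbonyl partner `CO[C@H](C)[CH:9]=[O:2]` has C9 double-bonded to O2. C9 also carries one hydrogen and the neighbouring carbon, a stereocentre with a methoxy group and a methyl group. That stereocentre takes no part in the bond changes as drawn.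

The product `CO[C@H](C)[C@H:9]1[O:2][S:4][N:1]=[C:6]1C` is a five-membered ring with one nitrogen, one sulfur, one oxygen and two carbons in it, and the formal charges are gone. Walking round that ring gives C9, C6, N1, S4, O2 and back to C9. C9-O2 drops to a single bond. C6-N1 goes from triple to double as drawn. C9 ends up with four different groups on it, so the product has a second stereocentre.

Anyone planning to make this ring wants a barrier and a position for the transition state, and the drawing gives neither. Here are the ground rules for the numbers: energies are given in electronic energy at B3LYP-D3(BJ)/def2-SVP in the gas phase, unless something else is named, and a barrier is counted from the complex of the two partners. Likewise, bond orders are Wiberg bond orders in the IAO basis and charges are IAO charges.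

Take the two pairs of atoms that end up bonded, C6 with C9 and S4 with O2: at 3% of the stretch of the path in which the bonds change the electronic energy at B3LYP-D3(BJ)/def2-SVP in the gas phase is 9.6 kcal/mol above the complex of the two partners, with C6-C9 at 2.58 Å (bond order 0.06), S4-O2 at 2.81 Å (0.05).

Where does the transition state lie? The transition state lies at 48% of the stretch of the path in which the bonds change. How high does it stand? In the calculation, the climb comes out as a barrier of 20.4 kcal/mol in electronic energy above the complex of the two partners at B3LYP-D3(BJ)/def2-SVP in the gas phase. Beside it stands a barrier of 23.5 kcal/mol in electronic energy above the complex of the two partners at ωB97M-V/def2-TZVP//B3LYP-D3(BJ)/def2-SVP in the gas phase.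

How far have the two forming bonds come at that point? The two forming bonds have made 39% of their change in bond order at the transition state, on average: by that measure (under 40% early, over 60% late) it is early; where it lies on the way, in per cent of the stretch, is another measure. The path runs in one stage.

Look again at C6-C9 and S4-O2: at 51% of the stretch of the path in which the bonds change the electronic energy at B3LYP-D3(BJ)/def2-SVP in the gas phase is 20.2 kcal/mol above the complex of the two partners, with C6-C9 at 1.92 Å (bond order 0.50), S4-O2 at 2.44 Å (0.31). At 51% of that stretch the path is not yet at its end: the energy there lies 28.3 kcal/mol above the minimum at the product end of the path. The calculation gives a reaction energy of -8.1 kcal/mol in electronic energy between the minima at the two ends of the path at B3LYP-D3(BJ)/def2-SVP in the gas phase. B3LYP-D3(BJ)/def2-SVP puts this step's reaction energy too high: on the same geometries ωB97M-V/def2-TZVP gives -19.9 kcal/mol.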